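The question: what is the barrier of the step `[CH:7]#[N+:1][O-:4].O=C1C=C(Cl)C(=O)[CH:9]=[CH:8]1>>O=C1C=C(Cl)C(=O)[C@H:9]2[CH:7]=[N:1][O:4][C@@H:8]12`, and what value does it take when the level of theory changes on the same geometries?

Start with the atoms as drawn. In the small molecule, C7 carries one hydrogen and is triple-bonded to N1, which bears a positive formal charge. N1 is joined to O4, which bears a negative formal charge. In the ring partner, C8 and C9 each carry one hydrogen and share a double bond, and each stands next to a ring carbonyl carbon. The six-membered ring has a second carbon-carbon double bond. Its chlorine sits on that bond, on the carbon joined to the carbonyl carbon that adjoins C9. Two bonds must form, C7-C9 and O4-C8, and they close a five-membered ring fused to the six-membered one. C9-C8 drops to a single bond. C7-N1 is drawn triple in the reactant and double in the product, and N1-O4 is drawn as a single bond on both sides.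

The step drawn here, read from left to right, is a 1,3-dipolar cycloaddition of a nitrile oxide to an alkene.

Three questions stand open. How high does the saddle point lie? What becomes of that number when the energy is taken at other levels on the same structures? And where does the step end in energy?

For the height of the saddle point, unless the sentence names something else, read every energy as electronic energy at ωB97M-V/def2-TZVP on geometries from B3LYP-D3(BJ)/def2-SVP in the gas phase and every barrier as measured from the separated molecules. The calculation finds an 11.1 kcal/mol barrier above the separated molecules, in electronic energy at ωB97M-V/def2-TZVP//B3LYP-D3(BJ)/def2-SVP in the gas phase.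

Now the other levels, all applied to one and the same set of structures. With the saddle point and the minima on both sides kept as optimised at B3LYP-D3(BJ)/def2-SVP, the barrier in electronic energy above the separated molecules in the gas phase comes to 6.8 kcal/mol at B3LYP-D3(BJ)/def2-SVP, 11.4 kcal/mol at B3LYP/6-31G(d), 5.0 kcal/mol at B3LYP-D3(BJ)/6-31G(d), 6.2 kcal/mol at PBE0-D3(BJ)/def2-SVP and 11.1 kcal/mol at ωB97M-V/def2-TZVP.

How big is each move away from the level that produced the geometries? In the first comparison, from B3LYP-D3(BJ)/def2-SVP to B3LYP/6-31G(d)//B3LYP-D3(BJ)/def2-SVP the barrier, counted from the separated molecules, rises by 4.6 kcal/mol; both barriers are in electronic energy in the gas phase. In the second, from B3LYP-D3(BJ)/def2-SVP to B3LYP-D3(BJ)/6-31G(d)//B3LYP-D3(BJ)/def2-SVP the barrier, counted from the separated molecules, falls by 1.8 kcal/mol; both barriers are in electronic energy in the gas phase. In the third, from B3LYP-D3(BJ)/def2-SVP to PBE0-D3(BJ)/def2-SVP//B3LYP-D3(BJ)/def2-SVP the barrier, counted from the separated molecules, moves by 0.6 kcal/mol: the two values count as about the same; both barriers are in electronic energy in the gas phase.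

That leaves the end of the path, the fused ring system `O=C1C(Cl)=CC(=O)[C@@H]2ON=C[C@H]12`. The step has a reaction energy of -26.0 kcal/mol between the minima at the two ends of the path, in electronic energy at B3LYP-D3(BJ)/def2-SVP in the gas phase. The same step has a reaction energy of -35.0 kcal/mol between the minima at the two ends of the path, in electronic energy at ωB97M-V/def2-TZVP//B3LYP-D3(BJ)/def2-SVP in the gas phase.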